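Notes to self on the nitrile oxide plus acrylamide step. Start with what the drawings show. In `CC(=O)[C:2]#[N+:5][O-:9]` the carbon C2 carries an acetyl group on one side and is triply bonded to N5 on the other; N5 has the formal positive charge and O9 the formal negative one. In `CN(C)C(=O)[CH:1]=[CH2:4]` the alkene carbon C1 carries the dimethylamide group, and C4 is the bare methylene end. The product is `CC(=O)[C:2]1=[N:5][O:9][C@H:1](C(=O)N(C)C)[CH2:4]1`, a five-membered ring made of C2, N5, O9, C1 and C4, with the acetyl group still on C2 and the dimethylamide group on C1, which is now a stereocentre.

Bond bookkeeping from the drawings. C2-C4 forms. O9-C1 forms. C2-N5 goes from triple as drawn to double as drawn, and C4-C1 drops to a single bond. N5-O9 is drawn single on both sides, which leaves it to the computed bond orders. At the saddle point the reacting atoms make a ring of five atoms.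

Questions to carry along the path. How high is the barrier? Where on the path does the transition state lie? How far has each of the two new bonds come at a given point? Does the path run through in one go, or is there a stop on the way?

Conventions, said once: by bond order is meant the Wiberg bond order in the IAO basis, by charge the IAO charge. For the energies, barriers are counted from the complex of the two partners; unless something else is named they are given in electronic energy, in the gas phase, at B3LYP-D3(BJ)/def2-SVP.

Now walk the path from the reactant end, watching the two gaps, the one between C2 and the methylene carbon C4 and the one between O9 and the amide-bearing C1. In the calculation, at 4% of the stretch of the path in which the bonds change the electronic energy at B3LYP-D3(BJ)/def2-SVP in the gas phase is 11.3 kcal/mol above the complex of the two partners, with C2-C4 at 2.55 Å (bond order 0.07), O9-C1 at 2.69 Å (0.04).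

Next thing to locate is the top. The transition state comes at 32% of the stretch of the path in which the bonds change, and judged by how far the bond changes have come, the transition state is early. The climb to it comes out as a barrier of 16.0 kcal/mol in electronic energy above the complex of the two partners at B3LYP-D3(BJ)/def2-SVP in the gas phase. Single points on the same geometries give a barrier of 18.6 kcal/mol in electronic energy above the complex of the two partners at ωB97M-V/def2-TZVP//B3LYP-D3(BJ)/def2-SVP in the gas phase.

Then the progress of each new bond, taken separately. For the carbon-carbon contact, C2-C4 is half changed at 44% of the stretch of the path in which the bonds change. For the oxygen-carbon contact, O9-C1 is half changed at 60% of that stretch.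

On the question of a stop on the way, the path runs in one stage.

Last, a look at the product side of the top, again at the same two contacts and at the energy relative to the starting complex. The computed path shows that at 74% of the stretch of the path in which the bonds change the electronic energy at B3LYP-D3(BJ)/def2-SVP in the gas phase is 6.2 kcal/mol below the complex of the two partners, with C2-C4 at 1.63 Å (bond order 0.89), O9-C1 at 2.02 Å (0.58).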